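`Clc1ccc([C:4]#[N+:8][S-:5])cc1.CC(C)(C)[C:2]#[CH:1]`

The bonds between the labelled atoms that matter, C4-C2, S5-C1, C4-N8 and C2-C1, all stand in this scheme: `Clc1ccc([C:4]#[N+:8][S-:5])cc1.CC(C)(C)[C:2]#[CH:1]>>CC(C)(C)[c:2]1[c:4](-c2ccc(Cl)cc2)[n:8][s:5][cH:1]1`. As drawn, from left to right, this step is a 1,3-dipolar cycloaddition of a nitrile sulfide to an alkyne.

One partner is `Clc1ccc([C:4]#[N+:8][S-:5])cc1`. Its reacting chain runs C4, N8, S5. C4 is joined to N8 by a triple bond as drawn, N8 carries a formal positive charge, and S5, at the end of the chain, carries a formal negative charge and has N8 as its one neighbour. C4 has one other bond, to a phenyl ring, and that ring bears a chlorine on the carbon para to C4.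

The other partner is `CC(C)(C)[C:2]#[CH:1]`. Its triple bond joins C1 and C2. C1 is the terminal carbon and bears one hydrogen. C2 bears a tert-butyl group, whose attached carbon carries three methyl groups and no hydrogen.

Two bonds form. C4-C2 joins the nitrile sulfide carbon to the substituted alkyne carbon, and S5-C1 joins the sulfur to the terminal alkyne carbon. No bond breaks in this step, and every atom of both partners ends up in the one product. C4-N8 and C2-C1 each start as triple bonds as drawn and end as bonds of the new ring.

The product is `CC(C)(C)[c:2]1[cH:1][s:5][n:8][c:4]1-c1ccc(Cl)cc1`. New in it is a five-membered ring of C1, C2, C4, N8 and S5, with the two formal charges gone from the drawing. C4 now bears the chlorophenyl ring and C2 the tert-butyl group, on neighbouring ring carbons, while C1 keeps its hydrogen and is bonded to the sulfur.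

On geometries from B3LYP-D3(BJ)/def2-SVP throughout: electronic energies in the gas phase, with barriers from the separated molecules. Between B3LYP-D3(BJ)/def2-SVP and B3LYP-D3(BJ)/def2-TZVP this step's barrier moves by +2.3 kcal/mol: from 12.3 kcal/mol to 14.6 kcal/mol. For that change the class's median is +2.4 kcal/mol over 298 steps computed alike; eight of ten lie between +1.8 kcal/mol and +3.4 kcal/mol; this step lies inside that span. What to allow for on a next step of this class computed alike: 1.0 kcal/mol around the barrier at B3LYP-D3(BJ)/def2-SVP with the class's median added, as in eight of ten or more of these steps. On this step itself 12.3 kcal/mol with the median added gives 14.7 kcal/mol, 0.1 kcal/mol from the 14.6 kcal/mol at B3LYP-D3(BJ)/def2-TZVP: within that allowance.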